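`CC(C)/[CH:7]=[S+:4]/[O-:9].C[Si](C)(C)[C:5]#[CH:1]>>CC(C)[C@@H:7]1[S:4][O:9][C:5]([Si](C)(C)C)=[CH:1]1`

`CC(C)/[CH:7]=[S+:4]/[O-:9].CC(C)(C)[C:5]#[CH:1]>>CC(C)[C@H:7]1[S:4][O:9][C:5](C(C)(C)C)=[CH:1]1`

The two reactions shown share their class: either one, taken from left to right as drawn, is a 1,3-dipolar cycloaddition of a sulfine (a thiocarbonyl oxide) to an alkyne.

The single change between the two reactions lies at C5: the trimethylsilyl member carries a trimethylsilyl group there, the tert-butyl member a tert-butyl group. The atom attached to C5 is silicon in the trimethylsilyl member and a quaternary carbon in the tert-butyl member, each bearing three methyl groups. On the left-hand side of each reaction stand two separate molecules. One is the sulfine, common to both members: C7 carries an isopropyl group and a hydrogen and is double-bonded to S4, and S4 carries O9, with a positive formal charge on S4 and a negative one on O9. The other is a terminal alkyne, with C1, which bears a hydrogen, triple-bonded to C5. On the right-hand side of each stands one molecule, a five-membered ring running C7, S4, O9, C5, C1. Two bonds are new there, C7-C1 and O9-C5, and no pair of atoms bonded on the left-hand side is unbonded on the right-hand side. C7-S4 drops to a single bond, C1-C5 is a double bond, and the formal charges are gone. The varied group sits directly on C5, an atom whose bonds change: on an alkyne carbon on the left-hand side, on a ring carbon next to O9 on the right-hand side.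

Right-hand side less left-hand side, taken between the separate, relaxed molecules of the two sides: that is either member's reaction energy; the four numbers rest on the structures optimised in the gas phase; the level B3LYP-D3(BJ)/def2-SVP and electronic energy are common to the four reaction energies; lower means more negative or less positive, and a lower member is named only where the two differ by more than 1.0 kcal/mol. In the gas phase, -61.1 kcal/mol is computed as the reaction energy of the trimethylsilyl member, -68.4 kcal/mol as that of the tert-butyl member; the two differ by 7.3 kcal/mol, with the tert-butyl member the lower. The trimethylsilyl member has a reaction energy of -58.2 kcal/mol in a conductor-like polarizable continuum model of toluene, the tert-butyl member one of -65.4 kcal/mol: the tert-butyl member is lower in reaction energy by 7.2 kcal/mol. The difference, the tert-butyl member's reaction energy less the trimethylsilyl member's, is itself a reaction energy: that of a formal exchange, the tert-butyl member's reaction run forwards and the trimethylsilyl member's run backwards. The step from the gas phase to the conductor-like model of toluene changes the reaction energy of the trimethylsilyl member by +2.9 kcal/mol and that of the tert-butyl member by +3.0 kcal/mol; with its sign, the difference is -7.3 kcal/mol before and -7.2 kcal/mol after the change, 0.1 kcal/mol apart. From 461 reactions of this class 566 pairs were formed and counted: a pair's difference changes by a median of 0.3 kcal/mol, against 2.5 kcal/mol for a reaction energy alone, both as sizes; in eight pairs out of ten the change is 0.5 kcal/mol or less; 435 pairs can be ranked in the gas phase, and in the conductor-like model of toluene the ranking is unchanged in 422, reversed in none and lost, as too close, in 13; that count includes this pair. If a further pair from the class is to be judged, the difference in the conductor-like model of toluene can be put equal to the one in the gas phase, a rule that is off by 0.5 kcal/mol or less eight times out of ten; the lower member stays the lower in 422 of 435 pairs that can be ranked; for a single reaction energy the median shift is 2.5 kcal/mol, two times the difference's 0.3 kcal/mol or more; agreement between the two settings is counted; the accuracy of the continuum model is a separate matter. Carried over unchanged, this pair's difference would be off by 0.1 kcal/mol, within the 0.5 kcal/mol allowed; the tert-butyl member stays the lower member, in the gas phase and in the conductor-like model of toluene.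

How often such an estimate holds was counted on some computed cases of the class; for further cases it may hold less often.

A basis as small as def2-SVP describes oxidised sulfur poorly. With the geometries unchanged, a better level, ωB97M-V/def2-TZVP, gives gas-phase reaction energies of -46.5 kcal/mol for the trimethylsilyl member and -55.2 kcal/mol for the tert-butyl member.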